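`COC(=O)[C@H]1[C@H](C(F)(F)F)[C@@H:1]2[CH:4]=[CH:2][C@H:3]1[N:5]=[N:7]2`

Look at the drawing before anything else, and begin with what sits on and next to the reacting atoms. You have a six-membered carbon ring, spanned by a bridge of two nitrogen atoms, N5 and N7, joined by a double bond. N5 is bonded to C3, and N7 is bonded to C1. C3 is joined to the ring carbon that carries the ester group, and C1 is joined to the ring carbon that carries the trifluoromethyl group. So each group stands one atom away from a bridge carbon. The other link between C1 and C3 runs through C4 and C2, with C4-C2 drawn as a double bond.

Here is the step as drawn: `COC(=O)[C@H]1[C@H](C(F)(F)F)[C@@H:1]2[CH:4]=[CH:2][C@H:3]1[N:5]=[N:7]2>>COC(=O)[C@H]1[C@H](C(F)(F)F)[CH:1]=[CH:4][CH:2]=[CH:3]1.[N:5]#[N:7]`.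

The step drawn here, read from left to right, is a retro-Diels-Alder loss of dinitrogen from the bicyclic adduct of an azine and an alkene.

What has to change? C3-N5 breaks and N7-C1 breaks, and the two nitrogen atoms leave as one molecule, with N5-N7 as its triple bond. In the ring, C4-C2 drops to a single bond, while C1-C4 and C3-C2 each rise to a double bond.

What would you expect from these structures alone? The forecaster reasoned that the growing conjugation of the diene would push the nitrogen out. It expected the bicyclic framework to relax on the way. It also expected delocalisation over six atoms to help the transition state. The forecaster expected the triple bond of dinitrogen to be the main term in the reaction energy. It expected the relaxed framework and the diene conjugation to add to that. The two carbon-nitrogen single bonds should count against it, and the forecaster mistook the nitrogen-nitrogen pi bond for another loss, though that bond is kept in dinitrogen. The balance should lie on the side of the products.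

Now to the calculation. Energies are given in electronic energy at ωB97M-V/def2-TZVP//B3LYP-D3(BJ)/def2-SVP in the gas phase, unless something else is named, and a barrier is counted from the reactant at its lowest located minimum.

How high is the saddle point, then? The calculation gives a barrier of 9.3 kcal/mol in electronic energy above the reactant at its lowest located minimum at ωB97M-V/def2-TZVP//B3LYP-D3(BJ)/def2-SVP in the gas phase. For that height, the blind forecast of 24.0 kcal/mol for the barrier in electronic energy above the reactant at its lowest located minimum at ωB97M-V/def2-TZVP//B3LYP-D3(BJ)/def2-SVP in the gas phase came out 14.7 kcal/mol too high.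

From where do you count? The path has a starting point of its own, and from there you get a barrier of 9.3 kcal/mol in electronic energy above the minimum at the reactant end of the path at ωB97M-V/def2-TZVP//B3LYP-D3(BJ)/def2-SVP in the gas phase.

Now keep the geometries and vary the level. The barrier in electronic energy above the reactant at its lowest located minimum in the gas phase, always with the saddle point and the minima on both sides as optimised at B3LYP-D3(BJ)/def2-SVP, comes to 6.2 kcal/mol at B3LYP-D3(BJ)/def2-SVP, 4.8 kcal/mol at B3LYP-D3(BJ)/def2-TZVP, 8.7 kcal/mol at PBE0-D3(BJ)/def2-TZVP, 9.7 kcal/mol at ωB97X-D/6-311+G(d,p) and 9.3 kcal/mol at ωB97M-V/def2-TZVP.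

What does each step away from the geometry's own level do? Take the three shifts in turn. Going from B3LYP-D3(BJ)/def2-SVP to B3LYP-D3(BJ)/def2-TZVP//B3LYP-D3(BJ)/def2-SVP, in electronic energy in the gas phase, lowers the barrier, counted from the reactant at its lowest located minimum, by 1.4 kcal/mol. Next, going from B3LYP-D3(BJ)/def2-SVP to PBE0-D3(BJ)/def2-TZVP//B3LYP-D3(BJ)/def2-SVP, in electronic energy in the gas phase, raises the barrier, counted from the reactant at its lowest located minimum, by 2.5 kcal/mol. Finally, going from B3LYP-D3(BJ)/def2-SVP to ωB97X-D/6-311+G(d,p)//B3LYP-D3(BJ)/def2-SVP, in electronic energy in the gas phase, raises the barrier, counted from the reactant at its lowest located minimum, by 3.5 kcal/mol.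

Where does the step lead? The step comes to a reaction energy of -40.3 kcal/mol in electronic energy between the minima at the two ends of the path at ωB97M-V/def2-TZVP//B3LYP-D3(BJ)/def2-SVP in the gas phase. A second figure is a reaction energy of -38.3 kcal/mol in electronic energy between the minima at the two ends of the path at B3LYP-D3(BJ)/def2-SVP in the gas phase. A third is a reaction energy of -38.4 kcal/mol in electronic energy between the separate, relaxed molecules of the two sides at ωB97M-V/def2-TZVP//B3LYP-D3(BJ)/def2-SVP in the gas phase. The blind forecast of -55.0 kcal/mol for the reaction energy in electronic energy between the separate, relaxed molecules of the two sides at ωB97M-V/def2-TZVP//B3LYP-D3(BJ)/def2-SVP in the gas phase came out 16.6 kcal/mol too low.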